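`C[C@@:3]1(CC#N)[CH2:9][CH:4]=[N:8]1`

How high is the barrier to opening this ring, and how far does that number differ from one level of theory to another?

C9-C3 is the bond that breaks in `C[C@@:3]1(CC#N)[CH2:9][CH:4]=[N:8]1>>C/[C:3](CC#N)=[N:8]\[CH:4]=[CH2:9]`, and no bond forms between atoms that were apart. Read the reactant atom by atom: C3, C9, C4 and N8 make up a four-membered ring, C3 carries a methyl group and a cyanomethyl group, and the ring holds its double bond between C4 and N8. C4-N8 drops to a single bond. C9-C4 rises to a double bond, and N8-C3 rises to a double bond. The product is an open chain, with N8 joined to both C3 and C4 and with C9 as a methylene end. As drawn, from left to right, this step is a four-electron ring opening of a 1-azetine.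

The saddle point and the minima on both sides were optimised at B3LYP-D3(BJ)/def2-SVP, and every other level here is a single point on those geometries. Two questions are open. How high is the barrier on these structures at that level? And what do the other levels give for the same saddle point and the same minima, and for the energy between reactant and product?

The setting, unless another is named: electronic energy, B3LYP-D3(BJ)/def2-SVP, the gas phase, with a barrier measured from the reactant at its lowest located minimum.

Breaking C9-C3 here costs a 36.6 kcal/mol barrier in electronic energy above the reactant at its lowest located minimum at B3LYP-D3(BJ)/def2-SVP in the gas phase. Now the single points, on the structures you already have. Exchange the basis set alone, and the step carries a 37.4 kcal/mol barrier in electronic energy above the reactant at its lowest located minimum at B3LYP-D3(BJ)/6-31G(d)//B3LYP-D3(BJ)/def2-SVP in the gas phase. The next single point shares that basis set, and there the calculation has a 37.3 kcal/mol barrier in electronic energy above the reactant at its lowest located minimum at B3LYP/6-31G(d)//B3LYP-D3(BJ)/def2-SVP in the gas phase. Next comes a 41.8 kcal/mol barrier in electronic energy above the reactant at its lowest located minimum at M06-2X/6-31G(d)//B3LYP-D3(BJ)/def2-SVP in the gas phase. The remaining level shares the basis set of the geometry's own level, and for it the step carries a 39.9 kcal/mol barrier in electronic energy above the reactant at its lowest located minimum at PBE0-D3(BJ)/def2-SVP//B3LYP-D3(BJ)/def2-SVP in the gas phase.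

Now the other end of the path, the open chain against the ring. The step ends with a -7.5 kcal/mol reaction energy in electronic energy between the reactant and the product, each at its lowest located minimum at B3LYP-D3(BJ)/def2-SVP in the gas phase. On the first single point the figure is a -6.1 kcal/mol reaction energy in electronic energy between the reactant and the product, each at its lowest located minimum at B3LYP-D3(BJ)/6-31G(d)//B3LYP-D3(BJ)/def2-SVP in the gas phase. The second single point brings a -7.4 kcal/mol reaction energy in electronic energy between the reactant and the product, each at its lowest located minimum at B3LYP/6-31G(d)//B3LYP-D3(BJ)/def2-SVP in the gas phase. The third has a -2.2 kcal/mol reaction energy in electronic energy between the reactant and the product, each at its lowest located minimum at M06-2X/6-31G(d)//B3LYP-D3(BJ)/def2-SVP in the gas phase. For the remaining level the figure is a -2.2 kcal/mol reaction energy in electronic energy between the reactant and the product, each at its lowest located minimum at PBE0-D3(BJ)/def2-SVP//B3LYP-D3(BJ)/def2-SVP in the gas phase.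

Now hold each barrier against the one at the geometry's own level, taking the levels in the same order. For the exchanged basis set, from B3LYP-D3(BJ)/def2-SVP to B3LYP-D3(BJ)/6-31G(d)//B3LYP-D3(BJ)/def2-SVP the barrier, counted from the reactant at its lowest located minimum, moves by 0.8 kcal/mol: the two values count as about the same; both barriers are in electronic energy in the gas phase. For the next single point, from B3LYP-D3(BJ)/def2-SVP to B3LYP/6-31G(d)//B3LYP-D3(BJ)/def2-SVP the barrier, counted from the reactant at its lowest located minimum, moves by 0.7 kcal/mol: the two values count as about the same; both barriers are in electronic energy in the gas phase. Turning to the third, from B3LYP-D3(BJ)/def2-SVP to M06-2X/6-31G(d)//B3LYP-D3(BJ)/def2-SVP the barrier, counted from the reactant at its lowest located minimum, rises by 5.2 kcal/mol; both barriers are in electronic energy in the gas phase. And for the remaining level of the four, from B3LYP-D3(BJ)/def2-SVP to PBE0-D3(BJ)/def2-SVP//B3LYP-D3(BJ)/def2-SVP the barrier, counted from the reactant at its lowest located minimum, rises by 3.3 kcal/mol; both barriers are in electronic energy in the gas phase.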